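Question: for the rearrangement of `C1CC1[C@H]1CO1` to `[CH-]=[O+]CC1CC1`, how high is the barrier at each of the levels applied to the same optimised structures, and how far does each of the other levels stand from the geometry's own?

Answer. The bonds come from the labelled reaction `C1CC1[C@@H:4]1[O:5][CH2:3]1>>C1CC1[CH2:4][O+:5]=[CH-:3]`. C4-H3 forms. C3-H3 breaks, and C4-C3 breaks as well. In the reactant C3, C4 and O5 make up the epoxide, and C4 carries the cyclopropyl group, which appears unchanged on both sides of the arrow. H3 starts on C3 and ends on C4, so the step is a hydrogen shift between two neighbouring carbon atoms joined to the opening of the epoxide at its carbon-carbon bond. O5 stays bonded to both carbon atoms. The product is drawn with a positive formal charge on O5 and a negative one on C3, and C3-O5 rises to a double bond. At the saddle point three of the four named atoms form a ring, and a bond that changes lies outside it.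

The saddle point and the minima on both sides of it were optimised at B3LYP-D3(BJ)/def2-SVP in the gas phase; every other level enters as a single point on those structures. Two things are open. What does each level give for the height of the saddle point and for the reaction energy? How far does each of the other levels move the barrier?

The convention comes before any energy: unless something else is named, an energy here is an electronic energy at B3LYP-D3(BJ)/def2-SVP in the gas phase, and a barrier is counted from the minimum at the reactant end of the path.

For the height, on the geometries optimised at B3LYP-D3(BJ)/def2-SVP, the saddle point's and those of the minima on both sides, the barrier in electronic energy above the minimum at the reactant end of the path in the gas phase comes to 80.8 kcal/mol at B3LYP-D3(BJ)/def2-SVP, 81.1 kcal/mol at B3LYP/def2-SVP and 80.2 kcal/mol at M06-2X/def2-TZVP.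

Next the energy of the product side. At the geometry's own level the step has a reaction energy of 46.1 kcal/mol in electronic energy between the minima at the two ends of the path at B3LYP-D3(BJ)/def2-SVP in the gas phase. The second level yields a reaction energy of 46.3 kcal/mol in electronic energy between the minima at the two ends of the path at B3LYP/def2-SVP//B3LYP-D3(BJ)/def2-SVP in the gas phase. The third level yields a reaction energy of 49.1 kcal/mol in electronic energy between the minima at the two ends of the path at M06-2X/def2-TZVP//B3LYP-D3(BJ)/def2-SVP in the gas phase.

Now the shifts, in the same order of levels. Going from B3LYP-D3(BJ)/def2-SVP to B3LYP/def2-SVP//B3LYP-D3(BJ)/def2-SVP, in electronic energy in the gas phase, moves the barrier, counted from the minimum at the reactant end of the path, by 0.3 kcal/mol, which counts as about the same. Going from B3LYP-D3(BJ)/def2-SVP to M06-2X/def2-TZVP//B3LYP-D3(BJ)/def2-SVP, in electronic energy in the gas phase, moves the barrier, counted from the minimum at the reactant end of the path, by 0.6 kcal/mol, which counts as about the same.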